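`CC(C)(C)[C:5]#[N+:3][N-:2]C.N#CC[CH:4]=[CH2:6]`

You have two bonds to make in this reaction, C5-C4 and N2-C6: `CC(C)(C)[C:5]#[N+:3][N-:2]C.N#CC[CH:4]=[CH2:6]>>CC(C)(C)[C:5]1=[N:3][N:2](C)[CH2:6][C@H:4]1CC#N`. No bond has to break outright. C4-C6 drops to a single bond, and C5-N3, drawn triple on the left, is drawn double on the right.

Read the two partners slowly. On one side you have `C[N-:2][N+:3]#[C:5]C(C)(C)C`: the chain runs from C5 through N3 to N2, with a formal plus charge on N3 and a formal minus charge on N2. C5 carries the tert-butyl group, and N2 carries the methyl group. On the other side you have `[CH2:6]=[CH:4]CC#N`: C4 and C6 are joined by the double bond, C6 is the methylene end, and C4 carries the cyanomethyl group. The cyano group is drawn alike on both sides.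

Now look at what you get, `C[N:2]1[CH2:6][C@@H:4](CC#N)[C:5](C(C)(C)C)=[N:3]1`. C5 is joined to C4 and N2 is joined to C6, so a ring closes. Go round it and you count five atoms: C5, N3, N2, C6 and C4. N2 has three neighbours there: N3, C6 and its methyl group. C4 is a stereocentre in the product as drawn, and it still holds the cyanomethyl group.

The step drawn here, read from left to right, is a 1,3-dipolar cycloaddition of a nitrile imine to an alkene.

Let us walk along the path from the reactant end, and we need two conventions for that walk. Energies are given in electronic energy at B3LYP-D3(BJ)/def2-SVP in the gas phase and a barrier is counted from the complex of the two partners, unless something else is named. The bond orders are of Wiberg's kind, in the IAO basis.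

Keep your eye on C5-C4 and N2-C6 from here on: the point at 25% of the stretch of the path in which the bonds change has an electronic energy at B3LYP-D3(BJ)/def2-SVP in the gas phase of 10.0 kcal/mol above the complex of the two partners, with 2.59 Å for C5-C4 (bond order 0.12), 2.46 Å for N2-C6 (0.13).

Where does the transition state lie? 41% of the stretch of the path in which the bonds change lies before the transition state.

How high does it stand? The saddle point comes with a barrier of 11.8 kcal/mol at B3LYP-D3(BJ)/def2-SVP in the gas phase, in electronic energy, above the complex of the two partners. Beside it stands a barrier of 13.2 kcal/mol at ωB97M-V/def2-TZVP//B3LYP-D3(BJ)/def2-SVP in the gas phase, in electronic energy, above the complex of the two partners.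

And how far have the bond changes come at that saddle point? Judged by how far the bond changes have come at the transition state, 27% on average (under 40% early, over 60% late), the transition state is early; the per cent of the stretch says where it lies on the way, which is another measure.

Along the path the bonds change in one stage.

Now return to C5-C4 and N2-C6, and set their lengths beside the ones you saw on the climb: the point at 99% of the stretch of the path in which the bonds change has an electronic energy at B3LYP-D3(BJ)/def2-SVP in the gas phase of 38.0 kcal/mol below the complex of the two partners, with 1.73 Å for C5-C4 (bond order 0.91), 1.54 Å for N2-C6 (0.94).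

From the point at 99% of that stretch the energy has 16.4 kcal/mol yet to fall to the minimum at the product end of the path. The calculation gives a -54.4 kcal/mol reaction energy at B3LYP-D3(BJ)/def2-SVP in the gas phase, in electronic energy, between the minima at the two ends of the path.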